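On the reacting atoms of `[H]/N=C(/N)[N+:6](N)([O-:5])[C:1](N)=O>>[H]/N=C(/N)[N:6](N)[O:5][C:1](N)=O` sit an amino group and an amidine carbon, both on N6, and an amino group and a carbonyl oxygen, both on C1. In this step, as in every member of its class, a carbon-oxygen bond forms and a carbon-nitrogen bond breaks; the members are steps that start from one molecule, all from a public data set and recomputed here. In the steps of one class the same bonds change and the same ones share an atom; the members have at most 10 non-hydrogen atoms. The reactant is one neutral molecule with two formal charges: a positive charge on N6 and a negative charge on O5, which is bonded to N6 alone. N6 has four neighbours, counting C1 and O5 with the two groups named above. The amidine carbon bears a further amino group and a double bond to an imine nitrogen that carries one hydrogen. C1, with its carbonyl oxygen and amino group, is the carbon of a carbamoyl group. C1 and O5 both stand on N6 with no bond between them in the reactant, so the new bond joins two neighbours of one atom. The step carries the carbamoyl group from N6 to O5: C1-O5 forms and N6-C1 breaks in the same step. In the product `[H]/N=C(/N)[N:6](N)[O:5][C:1](N)=O`, O5 links N6 and C1 through two single bonds, N6 has three neighbours, and both formal charges are gone. Barriers from the minimum at the reactant end of the path, in electronic energy, in the gas phase, on geometries optimised at B3LYP-D3(BJ)/def2-SVP. Between B3LYP-D3(BJ)/def2-SVP and ωB97M-V/def2-TZVP this step's barrier moves by -0.2 kcal/mol: from 13.9 kcal/mol to 13.7 kcal/mol. Over 145 steps of the class, computed alike, that change has a median of +0.6 kcal/mol; its middle eight tenths run from -2.4 kcal/mol to +2.8 kcal/mol: this step lies inside that span. The class's median move, +0.6 kcal/mol, is smaller than the allowance, so it is the allowance that counts; what carries over to a next step computed alike is the barrier at B3LYP-D3(BJ)/def2-SVP plus the class's median, with an allowance of 3.0 kcal/mol, as an estimate of the barrier at ωB97M-V/def2-TZVP: it held in eight of ten or more of these steps. This step's own barriers, 13.9 kcal/mol at B3LYP-D3(BJ)/def2-SVP and 13.7 kcal/mol at ωB97M-V/def2-TZVP, differ by 0.2 kcal/mol; the class's median added gives a sum of 14.5 kcal/mol, 0.8 kcal/mol away: within the allowance; on this step the median added makes the miss larger, not smaller. This step belongs to the 145 steps counted.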